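Start with the drawing. The bromo reaction is `Br[C:8]([CH:2]=[CH2:5])=[CH2:1].c1coc(C[CH:4]=[O:9])c1>>Br[C:8]1=[CH:2][CH2:5][O:9][C@H:4](Cc2ccco2)[CH2:1]1`. The acetoxy member swaps the bromine for an acetoxy group, giving the diene `[CH2:5]=[CH:2][C:8](=[CH2:1])OC(C)=O`, and keeps the same aldehyde, `[O:9]=[CH:4]Cc1ccco1`. In both reactions the aldehyde carbon C4 carries a furylmethyl group. Two bonds form, C1-C4 and C5-O9, and the product ring holds six atoms, one of them oxygen. Around that ring C8-C2 rises to a double bond, C1-C8 drops to a single bond, C2-C5 drops to a single bond and C4-O9 drops to a single bond. The varied group stands on C8. That atom gains no new bond, but it is joined directly to C1, where the new carbon-carbon bond closes. So the change sits right next to a reacting atom.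

The forecaster reasoned that the aldehyde would be the electron-poor partner, so anything that raises electron density in the diene should help, above all at C1. It thought a lone pair on the acetoxy oxygen would push density onto C1 despite some drain into the ester carbonyl. Bromine was thought to be a much weaker donor of this kind and a stronger inductive acceptor. The forecaster concluded that the acetoxy diene would have the lower barrier, and it guessed a size for the gap.

The level is ωB97M-V/def2-TZVP//B3LYP-D3(BJ)/def2-SVP in the gas phase, the energies are given in electronic energy and a barrier is counted from the separated molecules, unless something else is named. The blind forecast that the acetoxy member would have the lower barrier holds: the barrier in electronic energy above the separated molecules at ωB97M-V/def2-TZVP//B3LYP-D3(BJ)/def2-SVP in the gas phase for the acetoxy member, 19.0 kcal/mol, is lower than that for the bromo member, 22.4 kcal/mol. On the size of the gap, the blind forecast of 3.0 kcal/mol for the gap by which the acetoxy member would lie below the other, both barriers taken in electronic energy above the separated molecules at ωB97M-V/def2-TZVP//B3LYP-D3(BJ)/def2-SVP in the gas phase, came out 0.4 kcal/mol too small, which counts as a hit. In the calculation, the barrier in electronic energy above the separated molecules at ωB97M-V/def2-TZVP//B3LYP-D3(BJ)/def2-SVP in the gas phase of the acetoxy member lies 3.4 kcal/mol below that of the bromo member.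

Now to the transition states themselves, where bond orders are Wiberg bond orders in the IAO basis and charges are IAO charges, at B3LYP-D3(BJ)/def2-SVP. The bond to ask about next is C1-C4, the one closing on the atom beside C8. C1-C4 is further along than C5-O9 at the transition state of the acetoxy member. How evenly do the two new bonds come in? The synchronicity at the transition state of the bromo member, 0.88, is larger than that at the transition state of the acetoxy member, 0.81. The two members are about the same in the mean share of their change in bond order that the two forming bonds have made, the charge on C1, the charge on C5 and the charge on C4, all at the transition state. The transition state is central in both members. The carbonyl oxygen is the one reacting atom still to check, and at O9 the calculation finds -0.44 e on O9 at the transition state of the bromo member against -0.46 e on O9 at the transition state of the acetoxy member.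

Moving on to the products, the reaction energy in electronic energy between the separate, relaxed molecules of the two sides at ωB97M-V/def2-TZVP//B3LYP-D3(BJ)/def2-SVP in the gas phase for the bromo member, -31.0 kcal/mol, is lower than that for the acetoxy member, -28.7 kcal/mol. For a second look at the barriers, the barrier in electronic energy above the separated molecules at B3LYP-D3(BJ)/def2-SVP in the gas phase for the bromo member, 17.0 kcal/mol, is higher than that for the acetoxy member, 13.9 kcal/mol.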